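Which bonds change in the step `C[C:1]1([OH:3])C(O)[C:8](=[O:2])O[CH2:5]1>>C[C:1](C(O)[C:8]1([OH:2])O[CH2:5]1)=[O:3]`, and what barrier does the calculation give for it at each of two levels of theory? In this step a carbon-carbon bond forms, a hydrogen-oxygen bond forms, a carbon-carbon bond breaks, a hydrogen-oxygen bond breaks, a carbon-oxygen single bond becomes a double bond and a carbon-oxygen double bond becomes a single bond; the steps of its class, steps that start from one molecule, taken from two public data sets and computed anew, all share this pattern of bonds between the same elements. Membership goes by the changing bonds and by which of them share an atom, not by what else the molecule bears; the largest member has 10 non-hydrogen atoms.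

The bonds to be made are C5-C8 and O2-H3; the bonds to be broken are C1-C5 and O3-H3. The reactant is a five-membered cyclic ester, its ring running from C1 through a hydroxyl-bearing carbon, C8 and the ring oxygen to C5 and back to C1. C1 is a quaternary carbon: besides its two ring bonds it bears a methyl group and the hydroxyl group O3-H3. C8 is the carbonyl carbon of the ester, double-bonded to O2 and single-bonded to the ring oxygen. C5 is a methylene carbon between that ring oxygen and C1. C1-O3 rises to a double bond and C8-O2 drops to a single bond. At the saddle point the reacting atoms C1, O3, H3, O2, C8 and C5 form a ring of six atoms. The product holds a new three-membered ring of C8, C5 and the former ring oxygen; C8 now bears the hydroxyl group O2-H3, and C1 is the ketone carbon of an acetyl group, with O3 as its carbonyl oxygen.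

Geometries from B3LYP-D3(BJ)/def2-SVP; on them electronic energies in the gas phase, barriers from the minimum at the reactant end of the path. At B3LYP-D3(BJ)/def2-SVP this step's barrier is 75.0 kcal/mol, at ωB97M-V/def2-TZVP 78.2 kcal/mol: a move by +3.2 kcal/mol. Among the 178 steps of its class computed alike the median move is +4.3 kcal/mol; between +1.9 kcal/mol and +7.0 kcal/mol lie eight of ten: this step lies inside that span. An estimate for a next step of the class computed alike: its barrier at B3LYP-D3(BJ)/def2-SVP and the class's median on top, 2.7 kcal/mol either way, for the barrier at ωB97M-V/def2-TZVP; eight of ten or more of the counted steps bear that out. Left as it stands, this step's 75.0 kcal/mol at B3LYP-D3(BJ)/def2-SVP lies 3.2 kcal/mol from its barrier at ωB97M-V/def2-TZVP; once the median is added the distance is 1.1 kcal/mol (the sum: 79.3 kcal/mol): within the allowance. This step belongs to the 178 steps counted.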